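Bonds to make and rework, read off `C[C:7](=[O:3])[CH:5]=[C:2]=N>>[H]/N=[C:2]1\[O:3][C:7](C)=[CH:5]1`: C2-O3, C5-C2, C7-C5, C7-O3. What changes in this step is this: a carbon-oxygen bond forms, a carbon-carbon single bond becomes a double bond, a carbon-carbon double bond becomes a single bond and a carbon-oxygen double bond becomes a single bond; the class of this step holds steps that start from one molecule, taken from a public data set and computed anew, that share one pattern of such changes with it. Membership goes by the changing bonds and by which of them share an atom, not by what else the molecule bears; the largest member has 8 non-hydrogen atoms.

Start with the reactant, an open chain with no ring. C7 is a ketone carbon: it bears a methyl group, a double bond to O3 and a single bond to C5. C5 bears one hydrogen and a double bond to C2. C2 carries two double bonds, one to C5 and one to a nitrogen, and that nitrogen bears one hydrogen. O3 is bonded to C7 alone. Note the connectivity: O3, C7, C5 and C2 make an unbroken row, with O3 and C2 as its two ends. C2-O3 forms, a new bond joining those ends. C7-O3 drops to a single bond. C7-C5 rises to a double bond. C5-C2 drops to a single bond. At the saddle point the reacting atoms form a ring of four atoms. New in the product is a four-membered ring of C2, O3, C7 and C5. O3 now bears two carbons, C7 bears the methyl group and C5 its hydrogen, both on the new ring double bond, and C2 bears O3, C5 and the doubly bonded nitrogen outside the ring.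

B3LYP-D3(BJ)/def2-SVP, gas phase, for energies, geometries and harmonic frequencies alike; in this class one molecule passes through the saddle point, and both barriers count from the minimum at the reactant end of the path. No vibration is ever at rest; what all of them keep at absolute zero is the zero-point energy, and its change enters the barrier. This step's barrier goes from 24.5 kcal/mol in electronic energy to 23.6 kcal/mol with zero-point energy: by -0.9 kcal/mol. Counted over 108 of the class's steps, the correction has a median of -0.9 kcal/mol; the middle four fifths reach from -1.6 kcal/mol to -0.3 kcal/mol; the step told here lies inside that range. On a further step of the class take 0.9 kcal/mol off the electronic barrier and keep a margin of 0.7 kcal/mol: that held in at least four of five counted steps. For this step the median correction gives 23.6 kcal/mol, the computed barrier 23.6 kcal/mol: a gap of 0.0 kcal/mol, inside the margin.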